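`C[C:2](=[O:7])[C:10](c1cccnc1)=[C:8]=[O:6].CO[C:3]#[CH:1]>>CO[c:3]1[o:7][c:2](C)[c:10](-c2cccnc2)[c:8](=[O:6])[cH:1]1`

`C[C:2](=[O:7])[C:10](c1ccccn1)=[C:8]=[O:6].CO[C:3]#[CH:1]>>CO[c:3]1[o:7][c:2](C)[c:10](-c2ccccn2)[c:8](=[O:6])[cH:1]1`

As drawn, from left to right, either reaction is a [4+2] cycloaddition of an alpha-oxoketene with an alkyne to a 4H-pyran-4-one.

The 3-pyridyl member and the 2-pyridyl member share one alkyne: C3 carries a methoxy group, C1 carries a hydrogen, and the two carbons are joined by a triple bond. They also share the frame of the alpha-oxoketene. C8 is the ketene carbon, double-bonded to O6 and to C10. C10 also carries an acetyl group, whose carbonyl carbon C2 is double-bonded to O7 and bears a methyl group. Two bonds form: O7-C3 and C8-C1. No bond breaks. In the new ring, O7-C2 drops to a single bond, C10-C8 drops to a single bond, C2-C10 rises to a double bond, and C3-C1 goes from a triple to a double bond. The one group that changes is the pyridine ring on C10. C10 forms no new bond itself, and it stands next to C8, which gains the new bond to C1. In the 2-pyridyl member, the ring nitrogen is directly bonded to the ring carbon attached to C10. In the 3-pyridyl member, one ring carbon stands between that attachment carbon and the nitrogen. Each product has a six-membered ring holding one oxygen, with a ketone carbonyl in the ring and methoxy, methyl and pyridyl groups on it.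

The two barriers have one kind of zero: the separated molecules; all barriers here come from one level, B3LYP-D3(BJ)/def2-SVP, in the gas phase; no structure is optimised anew for the other kind of energy: geometries and harmonic frequencies are those of B3LYP-D3(BJ)/def2-SVP; which barrier is the lower is said only for gaps over 1.0 kcal/mol; a zero-point-corrected energy holds the electronic energy and the zero-point energy of the harmonic vibrations.

The barriers in electronic energy are 5.6 kcal/mol for the 3-pyridyl member and 8.5 kcal/mol for the 2-pyridyl member: the 3-pyridyl member has the lower one, by 2.9 kcal/mol.

In the zero-point-corrected energy the barrier is 6.4 kcal/mol for the 3-pyridyl member and 9.3 kcal/mol for the 2-pyridyl member, a gap of 2.9 kcal/mol with the 3-pyridyl member as the lower.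

The 3-pyridyl member's barrier moves by +0.8 kcal/mol from electronic energy to the zero-point-corrected energy, the 2-pyridyl member's by +0.8 kcal/mol; the gap, the 2-pyridyl member's barrier less the 3-pyridyl member's, stays at +2.9 kcal/mol: no move, to the tenth.

For the 299 pairs counted in this class, which 216 reactions make up, by size, the median move is 1.0 kcal/mol for a barrier and 0.1 kcal/mol for a gap, and eight gaps of ten move by 0.2 kcal/mol or less; the order that is called in electronic energy, in 196 pairs, stands in the zero-point-corrected energy in 194, is turned round in none and is too close to call in 2; this pair is one of those counted.

If a further pair of this class is in question, the estimate of the gap in the zero-point-corrected energy is the gap in electronic energy, to within 0.2 kcal/mol in eight cases of ten; the barriers themselves move at least twice as far: 1.0 kcal/mol in the median against 0.1 kcal/mol; these numbers leave aside how near the harmonic treatment comes to the truth.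

This pair's own move of the gap, 0.0 kcal/mol, lies within the 0.2 kcal/mol of eight in ten; and the order stands: the lower barrier is the 3-pyridyl member's in electronic energy and in the zero-point-corrected energy.

How often such an estimate holds was counted on some computed cases of the class; for further cases it may hold less often.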